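What sits on the reacting atoms? In the alkene `C/[CH:9]=[CH:8]\N` the double bond joins C8 and C9. C8 carries the amino group and C9 carries a methyl group. In the alcohol, labelled for two of the channels as `C[CH2:3][OH:7]`, C3 is a methylene carbon bonded to a methyl group and to the hydroxyl oxygen O7.

Which bonds does each channel change? In channel 2, written `C/[CH:9]=[CH:8]\N.C[CH2:3][OH:7]>>C[C@@H:9]([C@@H:8](N)[OH:7])[CH2:3]C`, C3-C9 forms, O7-C8 forms and C3-O7 breaks, while C8-C9 drops to a single bond. The four reacting atoms make a ring of four at the transition state, and the product is the single molecule `CC[C@@H](C)[C@@H](N)O`. Channel 3 changes the same bonds in a ring of the same size and is drawn as giving `CC[C@H](C)[C@H](N)O`, the mirror image of the product drawn for channel 2. The two channels are one and the same reaction, which gives both enantiomers, and any gap between their numbers comes only from the shapes of the structures computed, not from the hand drawn. Channel 1 leaves the carbon-oxygen bond alone. With the alcohol labelled `O[CH2:3][CH3:5]`, H3-C9 forms and H5-C8 forms, C3-H3 breaks and C5-H5 breaks, C3-C5 rises to a double bond and C8-C9 drops to a single bond. Six atoms make the ring here, and two molecules result, `C=CO` and `CCCN`.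

What would one expect from the structures alone? The forecaster reasoned that the six-membered ring of channel 1 cleaves no bond between heavy atoms, and it reasoned that the hydroxyl group on C3 should ease the loss of H3. The forecaster argued that the four-centre arrangement of channels 2 and 3 would give poor overlap and would have to split an unassisted carbon-oxygen bond, so their barriers should lie above that of channel 1. The forecaster thought the products of channels 2 and 3 to be mirror images, so their barriers should nearly coincide. It reasoned that channel 2 could be written before channel 3 only for want of any other ground.

How far have the bonds come at each saddle point? For what follows, bond orders are Wiberg bond orders in the IAO basis and charges are IAO charges, at B3LYP-D3(BJ)/def2-SVP on the data set's geometries. In the four-membered ring, C3-O7 has made 57% of its change in bond order at the transition state of channel 2, and O7-C8 has made 24% of its change in bond order. On these two bonds: C3-O7 is further along than O7-C8 at the transition state of channel 2. The oxygen between them appears as O7 with a charge of -0.78 e at the transition state of channel 2. For the same reaction drawn with the mirror-image product, C3-O7 has made 57% of its change in bond order at the transition state of channel 3, and O7-C8 has made 24% of its change in bond order. In the six-membered ring the two hydrogens differ: H3-C9 has made 63% of its change in bond order at the transition state of channel 1, and H5-C8 has made 34% of its change in bond order. On the whole set, the transition state is central in all three channels.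

How high are the barriers? As a convention, barriers are counted from the separate reactants, each as the data set optimised it on its own; unless something else is named they are given in electronic energy, in the gas phase, at B3LYP-D3/TZVP. The energies are the RGD1 data set's own, at B3LYP-D3/TZVP; the set assigned each saddle point to its reaction with a trained classifier and reports no path followed from any of them at a DFT level; bond orders and charges are ours, at B3LYP-D3(BJ)/def2-SVP on the data set's geometries. On the ranking of the three: the blind forecast that the barriers would rise in the order channel 1, channel 2 and channel 3 holds: in rising order of the barrier in electronic energy at B3LYP-D3/TZVP in the gas phase (above the separate reactants, each as the data set optimised it on its own): channel 1, 52.5 kcal/mol; channel 2, 78.2 kcal/mol; channel 3, 79.3 kcal/mol. The order of the last two reflects only the shapes of the structures computed, not a preference for either enantiomer.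

Where do the product sides lie? The calculation gives, in rising order of the reaction energy in electronic energy at B3LYP-D3/TZVP in the gas phase (between the molecules of the two sides, each as the data set optimised it on its own): channel 2, -22.4 kcal/mol, and channel 3, -22.4 kcal/mol, about the same; channel 1, 4.4 kcal/mol.

What can be said of the outcome? No winner is named among these channels: the data set holds further channels from this reactant that are not told here. Between two of those told, the calculation finds that the barrier in electronic energy at B3LYP-D3/TZVP in the gas phase (above the separate reactants, each as the data set optimised it on its own) of channel 2 lies 25.7 kcal/mol above that of channel 1.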